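`CC(C)(Cl)[C:2]#[CH:4].C[S:8][OH:9]>>CC(C)(Cl)/[CH:2]=[CH:4]/[S@:8](C)=[O:9]`

`CC(C)(c1cccc(Cl)c1)[C:2]#[CH:4].C[S:8][OH:9]>>CC(C)(c1cccc(Cl)c1)/[CH:2]=[CH:4]/[S@:8](C)=[O:9]`

Each of the two reactions drawn here, read from left to right, is a syn addition of a sulfenic acid to an alkyne over five centres, giving the vinyl sulfoxide.

Both reactions use the same partner and a terminal alkyne with the same reacting end. The partner is methanesulfenic acid: sulfur S8 carries a methyl group and O9, and O9 carries H9. The alkyne has its triple bond between C2 and C4. C4 is the end carbon, with a hydrogen of its own, and C2 is joined to a saturated carbon that carries two methyl groups.

The bond changes are identical in the chloro member and the 3-chlorophenyl member. H9 leaves O9, so O9-H9 breaks, and H9 lands on C2, where C2-H9 forms. S8 attaches to the end carbon, and C4-S8 forms. That makes two bonds formed and one broken. C2-C4 is a triple bond on the left of the arrow and a double bond on the right. O9 stays on S8 and is drawn as the sulfoxide oxygen in the product, with S8-O9 going from a single to a double bond.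

The one difference lies on the saturated carbon. In the chloro member, its fourth substituent is a chlorine atom. In the 3-chlorophenyl member, its fourth substituent is a benzene ring with chlorine at the meta position. The changed group therefore sits on the carbon next to C2, one bond away from that reacting atom.

Each product has the methyl sulfoxide on C4, and C2 carries the former H9 and the saturated carbon. S8 and the saturated carbon are drawn on opposite sides of the double bond.

No lower barrier is named where the two lie within 1.0 kcal/mol; the geometries come from the gas phase for both media; every barrier below is an electronic energy at B3LYP-D3(BJ)/def2-SVP; the zero of both barriers is the separated molecules.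

In the gas phase the barrier is 6.8 kcal/mol for the chloro member and 8.5 kcal/mol for the 3-chlorophenyl member; the gap is 1.7 kcal/mol, and the lower barrier is the chloro member's.

In a conductor-like polarizable continuum model of acetonitrile, the chloro member has a barrier of 9.2 kcal/mol and the 3-chlorophenyl member one of 11.3 kcal/mol; the chloro member's is the lower by 2.1 kcal/mol.

Set against the gas phase, the conductor-like model of acetonitrile moves the chloro member's barrier by +2.4 kcal/mol and the 3-chlorophenyl member's by +2.8 kcal/mol: the gap (the 3-chlorophenyl member's barrier less the chloro member's) goes from +1.7 kcal/mol to +2.1 kcal/mol and so moves by 0.4 kcal/mol.

For the 212 pairs counted in this class, which 169 reactions make up, by size, the median move is 2.8 kcal/mol for a barrier and 0.3 kcal/mol for a gap, and eight gaps of ten move by 0.8 kcal/mol or less; 99 of the pairs have a gap that is called in the gas phase: in the conductor-like model of acetonitrile the order is kept in 84 of these, turned round in none and too close to call in 15; this pair is one of those counted.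

If a further pair of this class is in question, the gap in the conductor-like model of acetonitrile is usually found within 0.8 kcal/mol of the gap in the gas phase; a barrier by itself moves by 2.8 kcal/mol in the median, at least twice as far as a gap (0.3 kcal/mol); how true the continuum model is lies outside these numbers.

This pair's own move of the gap, 0.4 kcal/mol, lies within the 0.8 kcal/mol of eight in ten; the chloro member has the lower barrier in the gas phase and in the conductor-like model of acetonitrile alike: the order holds.

How often such an estimate holds was counted on some computed cases of the class; for further cases it may hold less often.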